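`CC(C)(C)[N+:3](=[CH2:5])[O-:6].NC(=O)[CH:9]=[CH2:2]`

I start with the ring of five atoms in which the bonds change: C5, N3, O6, C9 and C2, in `CC(C)(C)[N+:3](=[CH2:5])[O-:6].NC(=O)[CH:9]=[CH2:2]>>CC(C)(C)[N:3]1[CH2:5][CH2:2][C@@H:9](C(N)=O)[O:6]1`. N3 carries a formal positive charge and O6 a formal negative one. C9 bears the carbamoyl group, and C2 is the bare methylene end of the alkene. Two bonds must form: C5-C2 and O6-C9. C5-N3 drops to a single bond. C2-C9 drops to a single bond. As drawn, from left to right, this step is a 1,3-dipolar cycloaddition of a nitrone to an alkene. The transition state in hand is exo, with the amide carbonyl group s-cis to the reacting C2-C9 double bond.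

One saddle point, then, and I want its barrier. What number does it carry in each kind of energy? And from which zero do I count it? I fix a convention before I go on. Unless something else is named, barriers are counted from the separated molecules and given in electronic energy, in the gas phase, at ωB97M-V/def2-TZVP//B3LYP-D3(BJ)/def2-SVP.

I begin with the bare electronic energy, where the calculation gives a barrier that comes to 7.0 kcal/mol in electronic energy above the separated molecules at ωB97M-V/def2-TZVP//B3LYP-D3(BJ)/def2-SVP in the gas phase. Zero-point energy is my next step, and with it I have a barrier that comes to 9.0 kcal/mol in electronic energy with zero-point energy above the separated molecules at ωB97M-V/def2-TZVP//B3LYP-D3(BJ)/def2-SVP in the gas phase. Now enthalpy, which brings a barrier that comes to 8.2 kcal/mol in enthalpy above the separated molecules at ωB97M-V/def2-TZVP//B3LYP-D3(BJ)/def2-SVP in the gas phase. On to free energy, where I write down a barrier that comes to 22.1 kcal/mol in free energy (harmonic, 1 atm) above the separated molecules at ωB97M-V/def2-TZVP//B3LYP-D3(BJ)/def2-SVP in the gas phase.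

The low modes are my next concern. Grimme's treatment gives each vibration an entropy between that of a harmonic oscillator and that of a free rotor, the softer the vibration the closer to the rotor, while zero-point energy and enthalpy stay harmonic. With that treatment I get a barrier that comes to 22.7 kcal/mol in free energy (low modes after Grimme, 1 atm) above the separated molecules at ωB97M-V/def2-TZVP//B3LYP-D3(BJ)/def2-SVP in the gas phase.

The standard state comes next. I go back to harmonic modes and switch it, which yields a barrier that comes to 20.2 kcal/mol in free energy (harmonic, 1 M) above the separated molecules at ωB97M-V/def2-TZVP//B3LYP-D3(BJ)/def2-SVP in the gas phase. Grimme's low modes under that same standard state yield a barrier that comes to 20.8 kcal/mol in free energy (low modes after Grimme, 1 M) above the separated molecules at ωB97M-V/def2-TZVP//B3LYP-D3(BJ)/def2-SVP in the gas phase.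

Now the zero. All of these count from the separated molecules. The two partners also form a complex, and that minimum at the reactant end of the path is a starting point of its own. From it, the calculation gives a barrier that comes to 15.1 kcal/mol in electronic energy above the complex of the two partners at ωB97M-V/def2-TZVP//B3LYP-D3(BJ)/def2-SVP in the gas phase. In free energy, I note a barrier that comes to 17.6 kcal/mol in free energy (harmonic, 1 M) above the complex of the two partners at ωB97M-V/def2-TZVP//B3LYP-D3(BJ)/def2-SVP in the gas phase.

How far apart do the two zeros lie? Counted from the complex of the two partners the barrier in electronic energy at B3LYP-D3(BJ)/def2-SVP in the gas phase is 10.3 kcal/mol higher than counted from the separated molecules. Keep basis-set superposition in mind: with a double-zeta basis, partners that sit close use each other's basis functions, so the complex and the saddle point both come out a few kcal/mol too low relative to the separated molecules.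

Last, I ask where the step leads. The path has a reaction energy that comes to -22.4 kcal/mol in electronic energy between the minima at the two ends of the path at B3LYP-D3(BJ)/def2-SVP in the gas phase. The calculation also gives a reaction energy that comes to -28.3 kcal/mol in electronic energy between the minima at the two ends of the path at ωB97M-V/def2-TZVP//B3LYP-D3(BJ)/def2-SVP in the gas phase.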